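`COC(=O)[C:5]1=[C:4](c2ccc(C#N)cc2)[N:3](C)[C:1](=[O:7])[C:10]1=[O:8]`

A methyl group on N3, a para-cyanophenyl group on C4 and a methyl ester on C5 are the substituents that the drawing places on the ring: `COC(=O)[C:5]1=[C:4](c2ccc(C#N)cc2)[N:3](C)[C:1](=[O:7])[C:10]1=[O:8]>>COC(=O)[C:5](/[C:4](c1ccc(C#N)cc1)=[N:3]/C)=[C:10]=[O:8].[C-:1]#[O+:7]`. The step drawn here, read from left to right, is a loss of carbon monoxide from a pyrrole-2,3-dione to an imidoylketene.

The reactant is a five-membered ring of N3, C1, C10, C5 and C4. N3 is an amide nitrogen: it is bonded to the carbonyl carbon C1, which bears O7, and it also carries the methyl group and C4. C1 is bonded directly to C10, a second carbonyl carbon, which bears O8, so the two carbonyl groups stand side by side in the ring. C10 is bonded to C5, and C5 is joined to C4 by the ring's one carbon-carbon double bond, with the ester on one end and the aryl group on the other. C1 and C10 carry no substituent beyond their oxygens and their ring neighbours.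

C1 leaves the ring with O7 as carbon monoxide, `[C-:1]#[O+:7]`. Two bonds break for this: N3-C1 and C1-C10. C1-O7 rises to the triple bond of the free molecule. N3-C4 rises to a double bond. C5-C4 drops to a single bond. C10-C5 rises to a double bond. The ring is open in the product `C/[N:3]=[C:4](/[C:5](=[C:10]=[O:8])C(=O)OC)c1ccc(C#N)cc1`: C5 now bears the ester, C4 and the doubly bound C10, which ends in O8 as a ketene, and C4 bears the aryl group and the imine nitrogen N3 with its methyl group.

On geometries from B3LYP-D3(BJ)/def2-SVP throughout: electronic energies in the gas phase, with barriers from the reactant at its lowest located minimum. This step's barrier reads 44.8 kcal/mol at B3LYP-D3(BJ)/def2-SVP and 41.8 kcal/mol at ωB97M-V/def2-TZVP, a move by -3.0 kcal/mol. Over 84 steps of the class, computed alike, that change has a median of -2.6 kcal/mol; its middle eight tenths run from -3.9 kcal/mol to -1.6 kcal/mol: this step lies inside that span. For a next step of this class computed alike: add the class's median to the barrier at B3LYP-D3(BJ)/def2-SVP and allow for 1.3 kcal/mol: so near the sum came to the barrier at ωB97M-V/def2-TZVP in eight of ten or more of these steps. This step's own sum, 42.2 kcal/mol, misses its barrier at ωB97M-V/def2-TZVP by 0.4 kcal/mol: within the allowance.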